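What sits on and next to the reacting atoms in `CC1(C)[C@@H](Cl)[C@H:6]2[CH:8]=[CH:5][C@@H:2]1[C:7](=O)[O:3]2>>O=[C:7]=[O:3].CC1(C)[C@@H](Cl)[CH:6]=[CH:8][CH:5]=[CH:2]1`? C2 and C6 each carry one hydrogen. C6 also bears O3 and has a chlorine-bearing carbon as its neighbour. C2 also bears C7 and has a carbon with two methyl groups as its neighbour, and these two substituted carbons are bonded to each other.

As drawn, from left to right, this step is a retro-Diels-Alder loss of carbon dioxide from the bicyclic adduct of a 2-pyrone and an alkene.

What is the molecule on the left? The reactant `CC1(C)[C@@H:2]2[CH:5]=[CH:8][C@@H:6]([O:3][C:7]2=O)[C@@H]1Cl` is a bicycle with C2 and C6 as its bridgeheads. Three two-atom bridges join them: the pair of substituted carbons, the pair C5 and C8 with a double bond between them, and the ester pair C7 and O3, where C7 also carries a carbonyl oxygen.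

What stands on the right? One product is carbon dioxide, `O=[C:7]=[O:3]`, which holds C7, O3 and the carbonyl oxygen. The other, `CC1(C)C=CC=C[C@@H]1Cl`, is a six-membered carbon ring with two double bonds.

Which bonds are gone? C2-C7 breaks and C6-O3 breaks.

Which bonds are new on the product side? C2-C5 rises to a double bond, C8-C6 rises to a double bond and O3-C7 rises to a double bond, while C5-C8 drops to a single bond.

The energies are electronic, in the gas phase; both levels are run on one set of geometries, from B3LYP-D3(BJ)/def2-SVP; reaction energies are differences between the separate, relaxed molecules of the two sides.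

For this step the calculation gives a reaction energy of -4.6 kcal/mol at M06-2X/def2-TZVP and of -3.0 kcal/mol at ωB97M-V/def2-TZVP: the reaction energy shifts by +1.6 kcal/mol.

In this class, with 384 steps counted, the median shift is +1.8 kcal/mol and eight of ten fall between +1.4 kcal/mol and +2.4 kcal/mol; among those counted, this step lies inside that span.

As to a further step of the class, the class's rule gives its reaction energy at ωB97M-V/def2-TZVP as the one at M06-2X/def2-TZVP plus 1.8 kcal/mol, with a margin of 0.6 kcal/mol, as far as that span reaches from the median; that margin is on the change of level alone.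

On this step: -4.6 kcal/mol plus 1.8 kcal/mol gives -2.8 kcal/mol; at ωB97M-V/def2-TZVP the calculation gives -3.0 kcal/mol, a gap of 0.2 kcal/mol, inside the margin.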